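As drawn in `CCC(=O)[C:3](=[O:7])[CH:5]=[C:1]=[O:2].C[C:8](C(F)(F)F)=[O:10]>>CCC(=O)[C:3]1=[CH:5][C:1](=[O:2])[O:10][C@:8](C)(C(F)(F)F)[O:7]1`, a propanoyl group sits on C3, the carbonyl carbon of O7, while a methyl group and a trifluoromethyl group sit on C8, the carbonyl carbon of O10. As drawn, from left to right, this step is a [4+2] cycloaddition of an alpha-oxoketene with a carbonyl compound to a 1,3-dioxin-4-one. The alpha-oxoketene `CCC(=O)[C:3](=[O:7])[CH:5]=[C:1]=[O:2]` is an open chain. Its propanoyl group is bonded to C3, C3 is bonded to C5, C5 is doubly bonded to C1, and C1 is doubly bonded to O2. C5 bears one hydrogen, and C1 bears no group beyond C5 and O2. The carbonyl compound `C[C:8](=[O:10])C(F)(F)F` is a ketone whose carbonyl carbon C8 stands between the methyl group and the trifluoromethyl group. Its oxygen, O10, bears nothing else.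

Two bonds form in this step, each linking one molecule to the other. O7-C8 forms between the oxygen on C3 and the ketone carbon. C1-O10 forms between the ketene carbon and the ketone oxygen. No bond breaks as drawn. Within the alpha-oxoketene, O7-C3 drops to a single bond and C5-C1 drops to a single bond, and C3-C5 rises to a double bond. Within the ketone, C8-O10 drops to a single bond. C1-O2 is drawn as a double bond on both sides of the arrow.

The product `CCC(=O)[C:3]1=[CH:5][C:1](=[O:2])[O:10][C@:8](C)(C(F)(F)F)[O:7]1` contains a six-membered ring with two oxygen atoms in it. The ring runs from C3 to C5, C1, O10, C8 and O7, and O7 is bonded back to C3. In this product C1 is a carbonyl carbon bonded to O2, O10 and C5. C3 still carries the propanoyl group, whose own carbonyl group is unchanged by the step, and C5 still carries its hydrogen. C8 now bears O7, O10, the methyl group and the trifluoromethyl group: four different groups on one carbon, drawn with a defined configuration.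

Counted from the complex of the two partners, the energies are electronic, at B3LYP-D3(BJ)/def2-SVP in the gas phase; how far a bond has come is measured by the share made of its change in Wiberg bond order from end to end of the path. This step's barrier is 8.1 kcal/mol and its reaction energy -18.6 kcal/mol. At the saddle point O7-C8 measures 2.06 Å (bond order 0.23) and C1-O10 measures 2.01 Å (bond order 0.25). On the mean the two forming bonds have come 25% of their way at the saddle point; the 91 steps of its class computed alike show a median of 24%, eight of ten between 21% and 31%: this step lies inside that span. These steps split at their median reaction energy, -23.1 kcal/mol: the more downhill half has its saddle points at a median of 23%, the other half at 27%: in this class the bonds have come less far at the saddle points of the more downhill steps; this step is of the less downhill half. Three classes computed alike, in the order of their median reaction energies, each with that median and with the median of how far the bonds have come at its saddle points: 32 steps of the kind an uncatalysed four-centre hydrosilylation of a carbonyl group: -36.1 kcal/mol, 42%; this step's own class, 91 steps: -23.1 kcal/mol, 24%; 45 steps of the kind a 1,3-silyl shift of an allylsilane: +4.2 kcal/mol, 52%. A next step of this step's class has 7 points to allow for around the class's median: eight of ten or more of its steps keep within that; less far the more downhill that next step is.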